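In `CO[c:1]1o[cH:2][cH:8][cH:4]1.COCC[CH:9]=[O:3]>>COCC[C@@H:9]1[C@@:1]2(OC)O[C@H:2]([CH:8]=[CH:4]2)[O:3]1`, C1 carries a methoxy group and the ring oxygen, and C2 carries a hydrogen and the same ring oxygen. C4 and C8 lie between them on the other side of the furan ring, each with a hydrogen. In the other molecule, C9 is an aldehyde carbon with a hydrogen and a two-carbon chain ending in a methoxy group, and O3 is its oxygen. Two bonds form: C1-C9 and C2-O3. C9-O3 drops to a single bond, C1-C4 drops to a single bond, C8-C2 drops to a single bond, and C4-C8 rises to a double bond. As drawn, from left to right, this step is a hetero-Diels-Alder reaction of a diene with a heterodienophile.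

The saddle point and the minima on both sides were optimised at B3LYP-D3(BJ)/def2-SVP in gas phase. At the saddle point the reacting atoms form a ring of six atoms, and the transition state is endo. Every other level is a single point on those geometries. How high is the barrier at each level, and how far does the number differ from one level to the next? What reaction energy does each level give?

Unless something else is named, an energy here is an electronic energy at B3LYP-D3(BJ)/def2-SVP in the gas phase and a barrier is counted from the separated molecules. The levels are taken here one functional after another. Set against B3LYP-D3(BJ)/def2-SVP, B3LYP/6-31G(d)//B3LYP-D3(BJ)/def2-SVP raises the barrier, counted from the separated molecules, by 7.9 kcal/mol; both barriers are in electronic energy in the gas phase. On the same basis set, set against B3LYP-D3(BJ)/def2-SVP, B3LYP-D3(BJ)/6-31G(d)//B3LYP-D3(BJ)/def2-SVP lowers the barrier, counted from the separated molecules, by 1.4 kcal/mol; both barriers are in electronic energy in the gas phase. With another functional on that basis set, set against B3LYP-D3(BJ)/def2-SVP, M06-2X/6-31G(d)//B3LYP-D3(BJ)/def2-SVP moves the barrier, counted from the separated molecules, by 0.7 kcal/mol: the two values count as about the same; both barriers are in electronic energy in the gas phase. The remaining functional appears with two basis sets. With the first of them, set against B3LYP-D3(BJ)/def2-SVP, ωB97X-D/6-311+G(d,p)//B3LYP-D3(BJ)/def2-SVP raises the barrier, counted from the separated molecules, by 3.6 kcal/mol; both barriers are in electronic energy in the gas phase. With the second, set against B3LYP-D3(BJ)/def2-SVP, ωB97X-D/def2-SVP//B3LYP-D3(BJ)/def2-SVP raises the barrier, counted from the separated molecules, by 1.9 kcal/mol; both barriers are in electronic energy in the gas phase. Now the barriers themselves. Level after level on the same structures (the saddle point and the minima on both sides, from B3LYP-D3(BJ)/def2-SVP), the barrier in electronic energy above the separated molecules in the gas phase reads 21.9 kcal/mol at B3LYP-D3(BJ)/def2-SVP, 29.8 kcal/mol at B3LYP/6-31G(d), 20.5 kcal/mol at B3LYP-D3(BJ)/6-31G(d), 21.2 kcal/mol at M06-2X/6-31G(d), 25.5 kcal/mol at ωB97X-D/6-311+G(d,p) and 23.8 kcal/mol at ωB97X-D/def2-SVP.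

Now the two sides of the step, in the same order of levels. The step has a 2.5 kcal/mol reaction energy in electronic energy between the separate, relaxed molecules of the two sides at B3LYP-D3(BJ)/def2-SVP in the gas phase. Next comes a 9.2 kcal/mol reaction energy in electronic energy between the separate, relaxed molecules of the two sides at B3LYP/6-31G(d)//B3LYP-D3(BJ)/def2-SVP in the gas phase, and then a 0.1 kcal/mol reaction energy in electronic energy between the separate, relaxed molecules of the two sides at B3LYP-D3(BJ)/6-31G(d)//B3LYP-D3(BJ)/def2-SVP in the gas phase. The step then has a -5.0 kcal/mol reaction energy in electronic energy between the separate, relaxed molecules of the two sides at M06-2X/6-31G(d)//B3LYP-D3(BJ)/def2-SVP in the gas phase. The remaining two entries are a 0.8 kcal/mol reaction energy in electronic energy between the separate, relaxed molecules of the two sides at ωB97X-D/6-311+G(d,p)//B3LYP-D3(BJ)/def2-SVP in the gas phase and a -1.4 kcal/mol reaction energy in electronic energy between the separate, relaxed molecules of the two sides at ωB97X-D/def2-SVP//B3LYP-D3(BJ)/def2-SVP in the gas phase.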